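`C[C:1]([CH3:5])=[C:3](C)[C:6](c1cccc(F)c1)=[O:8]`

Take the structure as drawn. C6 carries the carbonyl oxygen O8 and a fluorophenyl ring. C3, next to it, carries a methyl group and a double bond to C1. C1 carries two methyl groups, and one of them is C5, which holds H5. Here is the step: `C[C:1]([CH3:5])=[C:3](C)[C:6](c1cccc(F)c1)=[O:8]>>C[C:1](=[CH2:5])/[C:3](C)=[C:6](/c1cccc(F)c1)[OH:8]`.

What has to change? The H5-O8 bond forms and the H5-C5 bond breaks. C5-C1 rises to a double bond, C3-C6 rises to a double bond, C1-C3 drops to a single bond and C6-O8 drops to a single bond.

The step drawn here, read from left to right, is a [1,5] sigmatropic shift of hydrogen from a methyl group, cis to the carbonyl group, to the oxygen of an enone or enal, giving a dienol.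

What barrier would you expect from the structures alone? The forecaster reasoned that no charge separation was required. It argued that the cost would lie in bending the carbon-hydrogen bond toward oxygen across the enone. The forecaster thought that this shift would be as slow as those on all-carbon dienes. It assumed that oxygen as the acceptor would change little. It judged the fluorophenyl ring a spectator.

And the product? The forecaster reasoned that going from ketone to enol would be uphill. It expected the extended conjugation of the dienol with the ring to give energy back, and it expected the loss of alkene substitution to cost energy.

Now to the calculation. What follows is electronic energy at ωB97M-V/def2-TZVP on geometries from B3LYP-D3(BJ)/def2-SVP in the gas phase, with each barrier counted from the reactant at its lowest located minimum, wherever nothing else is named.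

How high is the saddle point? The calculation gives a barrier of 31.8 kcal/mol above the reactant at its lowest located minimum, in electronic energy at ωB97M-V/def2-TZVP//B3LYP-D3(BJ)/def2-SVP in the gas phase. The blind forecast of 38.0 kcal/mol for the barrier in electronic energy above the reactant at its lowest located minimum at ωB97M-V/def2-TZVP//B3LYP-D3(BJ)/def2-SVP in the gas phase lies 6.2 kcal/mol over the calculated value.

What else can be called the barrier of this same saddle point? Next on the ladder comes a barrier of 29.2 kcal/mol above the reactant at its lowest located minimum, in electronic energy with zero-point energy at ωB97M-V/def2-TZVP//B3LYP-D3(BJ)/def2-SVP in the gas phase.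

The enthalpy of activation is the heat content of the saddle point minus that of the reactant, with zero-point and thermal energy included. For this step you get a barrier of 28.4 kcal/mol above the reactant at its lowest located minimum, in enthalpy at ωB97M-V/def2-TZVP//B3LYP-D3(BJ)/def2-SVP in the gas phase.

Then comes a barrier of 30.7 kcal/mol above the reactant at its lowest located minimum, in free energy (harmonic, 1 atm) at ωB97M-V/def2-TZVP//B3LYP-D3(BJ)/def2-SVP in the gas phase. The treatment of the low modes brings us to a barrier of 30.2 kcal/mol above the reactant at its lowest located minimum, in free energy (low modes after Grimme, 1 atm) at ωB97M-V/def2-TZVP//B3LYP-D3(BJ)/def2-SVP in the gas phase. The standard state is the last entry, with a barrier of 30.2 kcal/mol above the reactant at its lowest located minimum, in free energy (low modes after Grimme, 1 M) at ωB97M-V/def2-TZVP//B3LYP-D3(BJ)/def2-SVP in the gas phase.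

What happens on the same geometries with other levels? On the geometries optimised at B3LYP-D3(BJ)/def2-SVP, the saddle point's and those of the minima on both sides, the barrier in electronic energy above the reactant at its lowest located minimum in the gas phase comes to 27.8 kcal/mol at B3LYP-D3(BJ)/def2-SVP, 31.5 kcal/mol at M06-2X/6-311+G(d,p), 27.4 kcal/mol at PBE0-D3(BJ)/def2-TZVP and 31.8 kcal/mol at ωB97M-V/def2-TZVP.

How does each stand beside the level that made the geometries? With B3LYP-D3(BJ)/def2-SVP as the reference, M06-2X/6-311+G(d,p)//B3LYP-D3(BJ)/def2-SVP gives a barrier, counted from the reactant at its lowest located minimum, that is 3.7 kcal/mol higher, in electronic energy in the gas phase. Turning to the third, with B3LYP-D3(BJ)/def2-SVP as the reference, PBE0-D3(BJ)/def2-TZVP//B3LYP-D3(BJ)/def2-SVP moves the barrier, counted from the reactant at its lowest located minimum, by no more than 0.4 kcal/mol, in electronic energy in the gas phase: the two values count as about the same.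

And the medium? Take acetonitrile first: at B3LYP-D3(BJ)/def2-SVP, in electronic energy, a conductor-like polarizable continuum model of acetonitrile in place of the gas phase moves the barrier, counted from the reactant at its lowest located minimum, by 0.9 kcal/mol: the two values count as about the same. At B3LYP-D3(BJ)/def2-SVP, in electronic energy, the SMD (solvation model based on density) continuum model of acetonitrile in place of the gas phase moves the barrier, counted from the reactant at its lowest located minimum, by 0.8 kcal/mol: the two values count as about the same. Toluene is next: at B3LYP-D3(BJ)/def2-SVP, in electronic energy, a conductor-like polarizable continuum model of toluene in place of the gas phase moves the barrier, counted from the reactant at its lowest located minimum, by 0.5 kcal/mol: the two values count as about the same. At B3LYP-D3(BJ)/def2-SVP, in electronic energy, the SMD (solvation model based on density) continuum model of toluene in place of the gas phase moves the barrier, counted from the reactant at its lowest located minimum, by 0.5 kcal/mol: the two values count as about the same.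

Where does the step lead?

The calculation finds a 10.7 kcal/mol reaction energy between the minima at the two ends of the path, in electronic energy at ωB97M-V/def2-TZVP//B3LYP-D3(BJ)/def2-SVP in the gas phase. The step shows a 10.6 kcal/mol reaction energy between the reactant and the product, each at its lowest located minimum, in electronic energy at ωB97M-V/def2-TZVP//B3LYP-D3(BJ)/def2-SVP in the gas phase. The geometry's own level has an 11.2 kcal/mol reaction energy between the minima at the two ends of the path, in electronic energy at B3LYP-D3(BJ)/def2-SVP in the gas phase. The blind forecast of 12.0 kcal/mol for the reaction energy in electronic energy between the reactant and the product, each at its lowest located minimum at ωB97M-V/def2-TZVP//B3LYP-D3(BJ)/def2-SVP in the gas phase lies 1.4 kcal/mol over the calculated value and counts as a hit.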